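Problem. The methylene-substituted epoxide `C=C1O[C@@]1(C)NN` rearranges to the open-chain ketone `C=C(NN)C(C)=O`, written with labels as `C=[C:5]1[O:4][C@@:6]1(C)[NH:1]N>>C=[C:5]([C:6](C)=[O:4])[NH:1]N`. How high is the barrier of this step, and what is its reaction energy? For the convention of the answer, the level is B3LYP-D3/TZVP in the gas phase and the energies are given in electronic energy, unless something else is named; a barrier is counted from the reactant as the data set optimised it on its own. The saddle point and the energies, at B3LYP-D3/TZVP, come from the RGD1 data set, which assigned the saddle point to this reaction with a trained classifier and reports no path followed from it at a DFT level; ours, on the data set's geometries, are the bond orders and charges, at B3LYP-D3(BJ)/def2-SVP. The data set lists this step in the opposite direction: the side told here as the reactant is the one that it lists as the product, and the barrier told here is counted from the data set's own energies of the saddle point and of that side.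

Solution. The reactant holds a three-membered ring made of C5, O4 and C6. C5 also carries the exocyclic methylene group. C6 carries a methyl group and the hydrazine group, which is attached through N1. In the product the ring is gone. C6 is a ketone carbon bearing O4 and the methyl group, and the hydrazine group stands on C5, which has kept its methylene group and its bond to C6.

Setting the two drawings side by side gives the list of changes. C5-O4 breaks, which opens the ring. N1-C6 breaks and N1-C5 forms, so the hydrazine group changes from one carbon to its neighbour. C6-O4 rises to a double bond. The bond between C5 and C6 is drawn single on both sides. The four reacting atoms N1, C6, O4 and C5 form a ring of four atoms at the transition state.

Three questions remain open. How far has each of the three forming and breaking bonds come at the saddle point? Where does charge sit on the four atoms there? How high is the saddle point, and how does the product stand in energy?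

For the bonds a convention is needed: charges are IAO charges and bond orders are Wiberg bond orders in the IAO basis, at B3LYP-D3(BJ)/def2-SVP on the data set's geometries. The geometry of the saddle point has N1-C6 at 1.54 Å and C5-O4 at 2.20 Å and N1-C5 at 2.13 Å at the transition state. On the ring opening, C5-O4 has made 72% of its change in bond order. On the shift of nitrogen, N1-C6 has made 26% of its change in bond order, and N1-C5 has made 29% of its change in bond order. Which of the two breaking bonds has come further? At the transition state, C5-O4 is further along than N1-C6, and the bond order of C5-O4 at the transition state, 0.33, is smaller than that of N1-C6, 0.79. The forming bond is held against the ring opening in the same manner: at the transition state, C5-O4 is further along than N1-C5. For the two bonds to nitrogen, N1-C5 and N1-C6 are about equally far along at the transition state. The carbonyl bond in the making shows a C6-O4 bond order of 1.18 at the transition state. Over the whole set, the three forming and breaking bonds have made 43% of their change in bond order on average, and the saddle point is central.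

With the bond from C5 to oxygen changed to this degree, how is the charge divided? The calculation gives -0.61 e on O4 at the transition state and 0.18 e on C5. The other two reacting atoms carry 0.35 e on C6 and -0.28 e on N1.

Now the energies. For the height of the saddle point the calculation gives a barrier of 56.3 kcal/mol in electronic energy at B3LYP-D3/TZVP in the gas phase (above the reactant as the data set optimised it on its own). For the balance between epoxide and ketone it gives a -30.3 kcal/mol reaction energy in electronic energy at B3LYP-D3/TZVP in the gas phase (between the molecules of the two sides, each as the data set optimised it on its own). The back reaction, from the ketone to the epoxide, has a reverse barrier in electronic energy at B3LYP-D3/TZVP in the gas phase (above the product as the data set optimised it on its own) that comes to 86.6 kcal/mol.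

Answer: a barrier of 56.3 kcal/mol in electronic energy at B3LYP-D3/TZVP in the gas phase (above the reactant as the data set optimised it on its own); a reaction energy of -30.3 kcal/mol in electronic energy at B3LYP-D3/TZVP in the gas phase (between the molecules of the two sides, each as the data set optimised it on its own).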